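Two bonds have to be made in `C1CC1[C:1]#[N+:9][CH2-:8].CCN(C)[C:7]#[N:4]>>CCN(C)[C:7]1=[N:4][CH2:8][N:9]=[C:1]1C1CC1`: C1-C7 and C8-N4. No bond is drawn as breaking outright. C7-N4 is a triple bond in the cyano group and a double bond in the product, C1-N9 likewise goes from triple to double, and C8-N9 joins the methylene end to N9 on both sides of the arrow. The product carries a five-membered ring. The step drawn here, read from left to right, is a 1,3-dipolar cycloaddition of a nitrile ylide to a cyano group.

Now we want a height for this step, and we have to ask what that height means. We have one saddle point, and we can write several numbers beside it. Which kind of energy do we quote? From where do we count? Let us take these two questions slowly.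

We fix the convention on the board: the setting, unless another is named: electronic energy, ωB97M-V/def2-TZVP//B3LYP-D3(BJ)/def2-SVP, the gas phase, with a barrier measured from the separated molecules. Our opening value is a barrier of 8.2 kcal/mol above the separated molecules, in electronic energy at ωB97M-V/def2-TZVP//B3LYP-D3(BJ)/def2-SVP in the gas phase.

Now we walk along the kinds of energy, starting from this bare value. Zero-point energy is the vibrational energy that a molecule keeps even in its lowest vibrational state. With that term included, we write down a barrier of 9.5 kcal/mol above the separated molecules, in electronic energy with zero-point energy at ωB97M-V/def2-TZVP//B3LYP-D3(BJ)/def2-SVP in the gas phase. Enthalpy comes next, with a barrier of 9.0 kcal/mol above the separated molecules, in enthalpy at ωB97M-V/def2-TZVP//B3LYP-D3(BJ)/def2-SVP in the gas phase. Then we turn to free energy, where the calculation has a barrier of 22.0 kcal/mol above the separated molecules, in free energy (harmonic, 1 atm) at ωB97M-V/def2-TZVP//B3LYP-D3(BJ)/def2-SVP in the gas phase. Going from electronic energy to free energy (harmonic, 1 atm) at B3LYP-D3(BJ)/def2-SVP in the gas phase raises the barrier, counted from the separated molecules, by 13.8 kcal/mol. Next we treat the low modes after Grimme, which brings us to a barrier of 22.8 kcal/mol above the separated molecules, in free energy (low modes after Grimme, 1 atm) at ωB97M-V/def2-TZVP//B3LYP-D3(BJ)/def2-SVP in the gas phase. Then we change the standard state, and the harmonic treatment gives a barrier of 20.1 kcal/mol above the separated molecules, in free energy (harmonic, 1 M) at ωB97M-V/def2-TZVP//B3LYP-D3(BJ)/def2-SVP in the gas phase. At that standard state, the low modes after Grimme give a barrier of 20.9 kcal/mol above the separated molecules, in free energy (low modes after Grimme, 1 M) at ωB97M-V/def2-TZVP//B3LYP-D3(BJ)/def2-SVP in the gas phase.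

Now the second question, the zero of the count. The two partners also form a complex, and that minimum at the reactant end of the path is a starting point of its own. Counted from there, we have a barrier of 14.1 kcal/mol above the complex of the two partners, in electronic energy at ωB97M-V/def2-TZVP//B3LYP-D3(BJ)/def2-SVP in the gas phase. Free energy from that same complex gives a barrier of 16.7 kcal/mol above the complex of the two partners, in free energy (harmonic, 1 atm) at ωB97M-V/def2-TZVP//B3LYP-D3(BJ)/def2-SVP in the gas phase.

How far apart do the two zeros lie? Counted from the complex of the two partners the barrier in electronic energy at B3LYP-D3(BJ)/def2-SVP in the gas phase is 8.1 kcal/mol higher than counted from the separated molecules. One caution: in a basis of this size each partner borrows the other's basis functions once the two are close, which lowers the complex and the transition state by a few kcal/mol against the separated molecules (basis-set superposition).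

Where does the step lead? The path has a reaction energy of -59.1 kcal/mol between the minima at the two ends of the path, in electronic energy at B3LYP-D3(BJ)/def2-SVP in the gas phase. The step has a reaction energy of -65.0 kcal/mol between the minima at the two ends of the path, in electronic energy at ωB97M-V/def2-TZVP//B3LYP-D3(BJ)/def2-SVP in the gas phase.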